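Which bonds between named atoms have to be made and broken here? Read them off the reaction as drawn: `C[CH:6]1C[C:5]1(C)[NH2:3].[O:9]=[CH2:1]>>[H]/[N:3]=[C:5](/C)C[CH:6](C)[CH2:1][OH:9]`. In this step, as in every member of its class, a carbon-carbon bond forms, a hydrogen-oxygen bond forms, a carbon-carbon bond breaks, a hydrogen-nitrogen bond breaks, a carbon-nitrogen single bond becomes a double bond and a carbon-oxygen double bond becomes a single bond; the members are steps that start from two molecules, all from a public data set and recomputed here. Membership goes by the changing bonds and by which of them share an atom, not by what else the molecules bear; the largest member has 10 non-hydrogen atoms.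

What are the two molecules? One is a cyclopropane bearing an amino group: its three-membered ring holds C5, C6 and one methylene carbon. C5 carries a methyl group and the amino group, whose nitrogen is N3, with H3 as one of its two hydrogens. C6 carries a methyl group and one hydrogen. The other molecule is formaldehyde, with C1 double-bonded to O9 and two hydrogens on C1. Now take the changes one by one. C6-C5 breaks, and the three-membered ring opens. C6-C1 forms, joining C6 to the formaldehyde carbon. N3-H3 breaks and O9-H3 forms. C5-N3 rises to a double bond, and C1-O9 drops to a single bond. Which atoms make up the ring at the saddle point? C5, C6, C1, O9, H3 and N3 form a ring of six atoms there. And what is new in the product, an open chain? N3 is now an imine nitrogen with one hydrogen, and O9 is a hydroxyl oxygen on C1, the new neighbour of C6.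

Counted from the separated molecules: electronic energies, gas phase, geometries from B3LYP-D3(BJ)/def2-SVP throughout. 28.1 kcal/mol at M06-2X/def2-TZVP, 28.2 kcal/mol at ωB97M-V/def2-TZVP: this step's barrier moves by +0.1 kcal/mol between the two. The class's own record, 98 steps computed alike: a median move of +1.6 kcal/mol, eight of ten from +0.6 kcal/mol to +2.7 kcal/mol: this step lies under the lower end of that span. For a next step of this class computed alike, add the class's median to its barrier at M06-2X/def2-TZVP and allow 1.1 kcal/mol either way for the barrier at ωB97M-V/def2-TZVP: of the steps counted, eight of ten or more bear that out. If nothing is added, this step's barrier at M06-2X/def2-TZVP is 0.1 kcal/mol off the one at ωB97M-V/def2-TZVP; once the median is added the distance is 1.5 kcal/mol (the sum: 29.7 kcal/mol): outside the allowance; on this step the median added makes the miss larger, not smaller. This step is one of the 98 steps counted.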